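`Cl[C:8]1=[CH:4]CC[CH:6]=[CH:7]1.O=[N+]([O-])[C:1]#[C:5]C(F)(F)F`

We start with a ring of six atoms, C4, C8, C7, C6, C1 and C5, the reacting atoms at the transition state, in the reaction `Cl[C:8]1=[CH:4]CC[CH:6]=[CH:7]1.O=[N+]([O-])[C:1]#[C:5]C(F)(F)F>>O=[N+]([O-])[C:1]1=[C:5](C(F)(F)F)[C@@H:4]2CC[C@H:6]1[CH:7]=[C:8]2Cl`.

The step drawn here, read from left to right, is a Diels-Alder reaction with an alkyne as the dienophile.

Let us read the drawing together. Chlorine is bonded to C8, the nitro group to C1 and the trifluoromethyl group to C5. Two bonds form, C4-C5 and C6-C1. C4-C8 drops to a single bond, C7-C6 drops to a single bond, and C8-C7 rises to a double bond. C5-C1 is drawn triple on the left and double on the right.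

Now the questions for the board. How high is the barrier of this step? What happens to that number as we go from one kind of energy to the next? And from which starting point do we count it?

We need a convention for the opening number: unless the sentence names something else, read every energy as electronic energy at ωB97M-V/def2-TZVP on geometries from B3LYP-D3(BJ)/def2-SVP in the gas phase and every barrier as measured from the separated molecules. For the bare electronic energy, the calculation finds a 7.8 kcal/mol barrier above the separated molecules, in electronic energy at ωB97M-V/def2-TZVP//B3LYP-D3(BJ)/def2-SVP in the gas phase.

Let us walk through the kinds of energy, one at a time. With zero-point energy we write an 8.8 kcal/mol barrier above the separated molecules, in electronic energy with zero-point energy at ωB97M-V/def2-TZVP//B3LYP-D3(BJ)/def2-SVP in the gas phase. Enthalpy brings us to an 8.5 kcal/mol barrier above the separated molecules, in enthalpy at ωB97M-V/def2-TZVP//B3LYP-D3(BJ)/def2-SVP in the gas phase. Free energy takes us to a 22.7 kcal/mol barrier above the separated molecules, in free energy (harmonic, 1 atm) at ωB97M-V/def2-TZVP//B3LYP-D3(BJ)/def2-SVP in the gas phase.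

The treatment of low modes after Grimme places the entropy of each vibration between that of a harmonic oscillator and that of a free rotor, the softer vibrations lying closer to the rotor, while zero-point energy and enthalpy stay harmonic. That treatment gives a 23.3 kcal/mol barrier above the separated molecules, in free energy (low modes after Grimme, 1 atm) at ωB97M-V/def2-TZVP//B3LYP-D3(BJ)/def2-SVP in the gas phase.

The standard state is the last switch we have on the board. For the harmonic modes we then have a 20.8 kcal/mol barrier above the separated molecules, in free energy (harmonic, 1 M) at ωB97M-V/def2-TZVP//B3LYP-D3(BJ)/def2-SVP in the gas phase. With the low modes after Grimme we arrive at a 21.4 kcal/mol barrier above the separated molecules, in free energy (low modes after Grimme, 1 M) at ωB97M-V/def2-TZVP//B3LYP-D3(BJ)/def2-SVP in the gas phase.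

Now the starting point. Up to here we have counted from the separated molecules, and the two partners also form a complex at the reactant end of the path. From that complex, the calculation places the saddle point at a 14.8 kcal/mol barrier above the complex of the two partners, in electronic energy at ωB97M-V/def2-TZVP//B3LYP-D3(BJ)/def2-SVP in the gas phase. In free energy we have a 16.1 kcal/mol barrier above the complex of the two partners, in free energy (low modes after Grimme, 1 M) at ωB97M-V/def2-TZVP//B3LYP-D3(BJ)/def2-SVP in the gas phase.

Let us also ask how far apart the two zeros lie. Counted from the complex of the two partners the barrier in electronic energy at B3LYP-D3(BJ)/def2-SVP in the gas phase is 10.0 kcal/mol higher than counted from the separated molecules. One caution: in a basis of this size each partner borrows the other's basis functions once the two are close, which lowers the complex and the transition state by a few kcal/mol against the separated molecules (basis-set superposition).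

Where does the step lead? The path ends with a -67.7 kcal/mol reaction energy between the minima at the two ends of the path, in electronic energy at ωB97M-V/def2-TZVP//B3LYP-D3(BJ)/def2-SVP in the gas phase. We also write down a -64.6 kcal/mol reaction energy between the minima at the two ends of the path, in electronic energy at B3LYP-D3(BJ)/def2-SVP in the gas phase.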